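`C[C@:2]1(c2ccc([N+](=O)[O-])cc2)[CH:1]=[CH:7][CH2:9][S:6]1(=O)=O>>C/[C:2](c1ccc([N+](=O)[O-])cc1)=[CH:1]\[CH:7]=[CH2:9].O=[S:6]=O`

`CC(C)C[C@@:2]1(C)[CH:1]=[CH:7][CH2:9][S:6]1(=O)=O>>CC(C)C/[C:2](C)=[CH:1]/[CH:7]=[CH2:9].O=[S:6]=O`

Each of the two reactions drawn here, read from left to right, is a cheletropic loss of sulfur dioxide from a 3-sulfolene to a diene.

The 4-nitrophenyl member and the isobutyl member both start from the same five-membered ring, whose ring atoms are S6, C2, C1, C7 and C9. S6 carries two oxygen atoms and is bonded to C2 and C9. C1 and C7 are joined by the double bond of the ring, C9 is a methylene carbon, and C2 is a quaternary carbon that bears a methyl group in both members. In each reaction two bonds break, C2-S6 and C9-S6, and S6 leaves with its two oxygen atoms. No bond forms between atoms that were apart. Within the carbon chain, C2-C1 rises to a double bond, C7-C9 rises to a double bond, and C1-C7 drops to a single bond.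

The one group that is changed is the second substituent on C2. In the 4-nitrophenyl member it is a benzene ring attached to C2 through one ring carbon, with the nitro group on the ring carbon opposite that point of attachment. In the isobutyl member it is a saturated, branched group of four carbons attached to C2 through its methylene carbon. The changed group thus sits directly on a reacting atom. The products of each reaction are sulfur dioxide and an open-chain conjugated diene, with C9 as its terminal methylene carbon and C2 at the other end, still bearing the methyl group and the changed group.

Each structure is the one optimised at B3LYP-D3(BJ)/def2-SVP, whatever the level of its energy; no lower barrier is named where the two lie within 1.0 kcal/mol; every barrier below is an electronic energy in the gas phase; for either member a barrier is the height above the reactant at its lowest located minimum.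

At B3LYP-D3(BJ)/def2-SVP the barrier is 18.1 kcal/mol for the 4-nitrophenyl member and 22.5 kcal/mol for the isobutyl member; the gap is 4.4 kcal/mol, and the lower barrier is the 4-nitrophenyl member's.

The 4-nitrophenyl member's barrier stands at 32.6 kcal/mol and the isobutyl member's at 36.0 kcal/mol at ωB97M-V/def2-TZVP: the two lie 3.4 kcal/mol apart, and the 4-nitrophenyl member has the lower barrier.

Between B3LYP-D3(BJ)/def2-SVP and ωB97M-V/def2-TZVP the two barriers move by +14.5 kcal/mol (the 4-nitrophenyl member) and +13.5 kcal/mol (the isobutyl member); with its sign, as the isobutyl member's barrier less the 4-nitrophenyl member's, the gap reads +4.4 kcal/mol and then +3.4 kcal/mol: a move of 1.0 kcal/mol.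

Across 397 counted pairs of 293 reactions in this class, a barrier's move has a median size of 13.9 kcal/mol, a gap's move one of 0.6 kcal/mol, and eight of ten gaps move by no more than 1.1 kcal/mol; 225 of the pairs have a gap that is called at B3LYP-D3(BJ)/def2-SVP: at ωB97M-V/def2-TZVP the order is kept in 188 of these, turned round in none and too close to call in 37; this pair is among those counted.

As for a further pair of this class, what the gap is at B3LYP-D3(BJ)/def2-SVP serves as the estimate at ωB97M-V/def2-TZVP, and eight of ten stay within 1.1 kcal/mol of that; a barrier by itself moves by 13.9 kcal/mol in the median, at least twice as far as a gap (0.6 kcal/mol); what is counted is what the change of level does to a pair's gap, not the error of either level.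

This pair's own move of the gap, 1.0 kcal/mol, lies within the 1.1 kcal/mol that covers eight cases of ten; the 4-nitrophenyl member has the lower barrier at B3LYP-D3(BJ)/def2-SVP and at ωB97M-V/def2-TZVP alike: the order holds.

How often such an estimate holds was counted on some computed cases of the class; for further cases it may hold less often.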